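In `CC[C:5]1=[CH:8][CH2:7][S:6](=O)(=O)[C@@H:9]1c1ccccc1>>CC/[C:5]([CH:8]=[CH2:7])=[CH:9]/c1ccccc1.O=[S:6]=O`, a phenyl group and one hydrogen sit on C9, the stereogenic carbon beside the sulfur S6, and an ethyl group sits on C5, the ring neighbour of C9. C5 is double-bonded to C8, which carries one hydrogen. C7 is a methylene group between C8 and S6. S6 carries two oxygens, each drawn with a double bond, and is joined to both C7 and C9. The starting molecule is a cyclic sulfone: a ring of five atoms, four of them carbon and one sulfur, with one carbon-carbon double bond in it. It reacts alone, with no partner drawn. Two bonds break: C7-S6 breaks and C9-S6 breaks, and S6 leaves with its two oxygens as sulfur dioxide. In the carbon chain left behind, C7-C8 rises to a double bond, C5-C9 rises to a double bond, and C8-C5 drops to a single bond. The open-chain product is a diene with C7 as its methylene end. C9 is now a double-bonded carbon bearing phenyl and hydrogen, and the drawing places its phenyl group across the new double bond from the ethyl group on C5.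

We have computed 34 reactions of this reaction's class ourselves and counted them into a card (a summary in numbers, counted over reactions of one class); as drawn, each of them is a cheletropic loss of sulfur dioxide from a 3-sulfolene to a diene; these reactions all start from a 2-methyl-3-sulfolene with a group at position 3, or a 2-phenyl-3-sulfolene with a group at position 3 or 4; where a reaction has more than one path, the card counts the one that forms the new stereogenic double bond in the (Z) form. At ωB97M-V/def2-TZVP//B3LYP-D3(BJ)/def2-SVP in the gas phase, all energies are electronic; a barrier counts from the minimum at the reactant end of the path. The card's median barrier is 33.0 kcal/mol, and eight of ten of its barriers lie between 31.9 kcal/mol and 37.2 kcal/mol. As an estimate for a member left out, the median of the others has a mean absolute error of 1.5 kcal/mol; for 74% of the members it lies within two kcal/mol. The estimate for this reaction is 32.9 kcal/mol: the median of the members beside it. Computed for this reaction itself, the barrier is 35.9 kcal/mol. This reaction's barrier falls inside the span of eight of ten of the card's barriers. By 3.0 kcal/mol the estimate is too low: a miss larger than the card's mean error, 1.5 kcal/mol. The two breaking bonds go by length on the card: the shorter of each reaction with the shorter ones, the longer with the longer; at the saddle point, the shorter breaking bond (C7-S6 here) measures 2.17 Å to 2.29 Å in eight of ten of the card's reactions, 2.21 Å by the card's estimate and 2.29 Å in the calculation; the longer breaking bond (C9-S6 here) measures 2.36 Å to 2.52 Å in eight of ten of the card's reactions, 2.41 Å by the card's estimate and 2.43 Å in the calculation.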